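What has to be made and broken in `CCOC(=O)[C:4](=[CH2:8])[CH2:7][O:6][S@:9](C)=O>>CCOC(=O)[C:4]([CH2:8][S@@:9](C)(=O)=[O:6])=[CH2:7]`?

C8-S9 has to be made and C7-O6 has to be broken. As drawn, from left to right, this step is a [2,3] rearrangement of an allyl sulfinate to an allyl sulfone.

Take the reactant atom by atom. C4 carries the ethyl ester group and stands between two methylene carbons: C8 is the terminal end of its double bond, and C7 is joined by a single bond to O6. O6 links C7 to S9, and S9 bears a methyl group and a second oxygen, drawn double. In the product, S9 has its new partner at C8, and the methyl group and two doubly bound oxygens, one of them O6, complete its four substituents. C8 is now a methylene carbon between C4 and S9. On the carbon skeleton, C4-C7 rises to a double bond, which leaves C7 a terminal methylene end, and C8-C4 drops to a single bond. O6-S9 rises to a double bond. At the saddle point, the reacting atoms S9, O6, C7, C4 and C8 form a ring of five atoms.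

All barriers rest on electronic energies from B3LYP-D3(BJ)/def2-SVP; the structures are the gas-phase ones throughout, and a solvent model is laid on them in single-point calculations; barriers are heights above the reactant at its lowest located minimum. This step's barrier is 34.3 kcal/mol in the gas phase and 32.8 kcal/mol in a conductor-like polarizable continuum model of toluene: the change of medium shifts the barrier by -1.5 kcal/mol. Across the 96 steps counted in this class, the median of the shifts is -1.7 kcal/mol, and -2.4 kcal/mol to -1.4 kcal/mol is the span of eight in ten; this step, itself counted, lies within that span. If a further step of this class is in question, its barrier in the gas phase less 1.7 kcal/mol stands for the one in the conductor-like model of toluene, plus or minus 0.7 kcal/mol, the span's greatest distance from the median; the margin takes up the spread of the shift: how near a continuum model comes to a real solvent is another matter. This step's barrier by the rule is 34.3 kcal/mol less 1.7 kcal/mol, which is 32.6 kcal/mol, beside 32.8 kcal/mol computed in the conductor-like model of toluene; the two lie 0.2 kcal/mol apart, inside the margin; with nothing taken off the gap would be 1.5 kcal/mol.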